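Two bonds have to break in `COC(=O)[C:1]1=[C:5](C2CC2)[N:10](C)[C:6](=[O:3])[C:4]1=[O:7]>>COC(=O)[C:1](/[C:5](C1CC1)=[N:10]/C)=[C:4]=[O:7].[C-:6]#[O+:3]`: N10-C6 and C6-C4, and no bond between separate atoms has to form. Both broken bonds end at C6, the ring carbon that carries O3 and stands between N10 and C4 in the five-membered ring. That carbon leaves with O3 as carbon monoxide. The step drawn here, read from left to right, is a loss of carbon monoxide from a pyrrole-2,3-dione to an imidoylketene. In the open chain that remains, N10-C5 rises to a double bond, C1-C5 drops to a single bond and C4-C1 rises to a double bond; in the carbon monoxide, C6-O3 rises to a triple bond. The methyl group on N10, the cyclopropyl group on C5 and the ester group on C1 stay where they are drawn.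

The saddle point and the minima on both sides were optimised at B3LYP-D3(BJ)/def2-SVP in the gas phase; every other level in this discussion is a single point on those geometries. How high does the saddle point stand above the reactant, and how far does that number differ from level to level? What does each level say of the separated products?

One convention applies to the energies: barriers are counted from the reactant at its lowest located minimum; unless something else is named they are given in electronic energy, in the gas phase, at B3LYP-D3(BJ)/def2-SVP. The geometry's own level gives a barrier in electronic energy above the reactant at its lowest located minimum at B3LYP-D3(BJ)/def2-SVP in the gas phase that comes to 46.7 kcal/mol. The first single point has a barrier in electronic energy above the reactant at its lowest located minimum at B3LYP/6-31G(d)//B3LYP-D3(BJ)/def2-SVP in the gas phase that comes to 44.9 kcal/mol. The same basis set with the dispersion term gives a barrier in electronic energy above the reactant at its lowest located minimum at B3LYP-D3(BJ)/6-31G(d)//B3LYP-D3(BJ)/def2-SVP in the gas phase that comes to 44.2 kcal/mol. Another functional, on the basis set of the optimisation, arrives at a barrier in electronic energy above the reactant at its lowest located minimum at PBE0-D3(BJ)/def2-SVP//B3LYP-D3(BJ)/def2-SVP in the gas phase that comes to 54.5 kcal/mol. A third functional on that basis set has a barrier in electronic energy above the reactant at its lowest located minimum at ωB97X-D/def2-SVP//B3LYP-D3(BJ)/def2-SVP in the gas phase that comes to 53.1 kcal/mol. The same third functional on the last basis set of the series carries a barrier in electronic energy above the reactant at its lowest located minimum at ωB97X-D/6-311+G(d,p)//B3LYP-D3(BJ)/def2-SVP in the gas phase that comes to 47.9 kcal/mol.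

Now the other end of the path, the imidoylketene and carbon monoxide as separate molecules. The geometry's own level places them at a reaction energy in electronic energy between the separate, relaxed molecules of the two sides at B3LYP-D3(BJ)/def2-SVP in the gas phase that comes to 40.8 kcal/mol. In the same order, the first two single points give a reaction energy in electronic energy between the separate, relaxed molecules of the two sides at B3LYP/6-31G(d)//B3LYP-D3(BJ)/def2-SVP in the gas phase that comes to 34.7 kcal/mol and a reaction energy in electronic energy between the separate, relaxed molecules of the two sides at B3LYP-D3(BJ)/6-31G(d)//B3LYP-D3(BJ)/def2-SVP in the gas phase that comes to 38.8 kcal/mol. The second functional, on the basis set of the optimisation, has a reaction energy in electronic energy between the separate, relaxed molecules of the two sides at PBE0-D3(BJ)/def2-SVP//B3LYP-D3(BJ)/def2-SVP in the gas phase that comes to 49.7 kcal/mol. The third functional has a reaction energy in electronic energy between the separate, relaxed molecules of the two sides at ωB97X-D/def2-SVP//B3LYP-D3(BJ)/def2-SVP in the gas phase that comes to 42.8 kcal/mol on that basis set. On the last basis set it has a reaction energy in electronic energy between the separate, relaxed molecules of the two sides at ωB97X-D/6-311+G(d,p)//B3LYP-D3(BJ)/def2-SVP in the gas phase that comes to 34.6 kcal/mol.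

Against the geometry's own level, each single point now has a shift of its own, taken in the same order. For the first single point, going from B3LYP-D3(BJ)/def2-SVP to B3LYP/6-31G(d)//B3LYP-D3(BJ)/def2-SVP, in electronic energy in the gas phase, lowers the barrier, counted from the reactant at its lowest located minimum, by 1.8 kcal/mol. With the dispersion term on that basis set, going from B3LYP-D3(BJ)/def2-SVP to B3LYP-D3(BJ)/6-31G(d)//B3LYP-D3(BJ)/def2-SVP, in electronic energy in the gas phase, lowers the barrier, counted from the reactant at its lowest located minimum, by 2.5 kcal/mol. For the second functional, going from B3LYP-D3(BJ)/def2-SVP to PBE0-D3(BJ)/def2-SVP//B3LYP-D3(BJ)/def2-SVP, in electronic energy in the gas phase, raises the barrier, counted from the reactant at its lowest located minimum, by 7.8 kcal/mol. For the third functional on the basis set of the optimisation, going from B3LYP-D3(BJ)/def2-SVP to ωB97X-D/def2-SVP//B3LYP-D3(BJ)/def2-SVP, in electronic energy in the gas phase, raises the barrier, counted from the reactant at its lowest located minimum, by 6.4 kcal/mol. On the last basis set of the series, going from B3LYP-D3(BJ)/def2-SVP to ωB97X-D/6-311+G(d,p)//B3LYP-D3(BJ)/def2-SVP, in electronic energy in the gas phase, raises the barrier, counted from the reactant at its lowest located minimum, by 1.2 kcal/mol.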